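Notes to self, two steps to keep side by side. `C=[C:3](O)[CH:9](C)[N:1]=[CH2:11]>>C[CH:9]=[N+:1]=[CH-:11].C=[CH:3]O` is the first reaction, and `[H]/N=[C:2](\N)[N:6]=[C:8](N)[NH2:4]>>N[C:8]#[N:6].N=[C:2](N)[NH2:4]` is the second reaction. Which has the higher barrier, the first reaction, where an enol with an imine on its side chain comes apart, or the second reaction, where a chain of two carbons and five nitrogens comes apart, and does the answer stay the same from electronic energy to free energy?

Take the first reaction. Its reactant is `C=[C:3](O)[CH:9](C)[N:1]=[CH2:11]`, and it reads best along the chain. At one end sits an enol: C3 carries a hydroxyl group and is doubly bonded to a terminal methylene. C3 is joined to C9, a carbon with one hydrogen and a methyl group on it. C9 is joined to N1, and N1 is doubly bonded to C11, a methylene carbon that holds H11 and one other hydrogen. The imine end and the enol end are linked through C9.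

Now the changes, all in the same step. C11-H11 breaks and C3-H11 forms, which carries H11 from the imine end over to the enol carbon. C9-C3 breaks, which cuts the chain. C9-N1 rises to a double bond. At the end, C3 holds the former H11 where it held C9, and the enol stands free with its hydroxyl group and its methylene: `C=[CH:3]O`. The atoms of the imine stay with C9 in `C[CH:9]=[N+:1]=[CH-:11]`: C9 keeps its methyl group and its hydrogen, N1 sits between two double bonds with a formal positive charge, and C11 has one hydrogen and a formal negative charge. Neither formal charge is there in the reactant.

The second reaction has no carbon-hydrogen bond anywhere in the drawing. Its reactant, `[H]/N=[C:2](\N)[N:6]=[C:8](N)[NH2:4]`, is a chain with N6 in the middle: C2 stands on one side, with an imino group and an amino group, and C8 on the other, with two amino groups, one of them N4. N6 has a single bond to C2 and a double bond to C8, and it carries no hydrogen. The changes again fall in a single step, and all of them sit among these four atoms. C8-N4 breaks and C2-N4 forms, which moves the amino group N4 from C8 over to C2. C2-N6 breaks, which cuts the chain. C8-N6, double in the reactant, is a triple bond in `N[C:8]#[N:6]`, where C8 keeps its other amino group. In `N=[C:2](N)[NH2:4]`, C2 has three nitrogens on it: the imino group, the amino group it had, and N4. Each hydrogen stays on the nitrogen that held it at the start, and no formal charge appears at either end.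

Side by side, the drawings share a shape of event. In each, a chain is cut, the carbon that loses its link in the chain picks up a travelling atom, and one carbon-nitrogen link gains a bond in the product. What travels differs: a hydrogen in the first reaction, a whole amino group in the second. The cut differs too, between two carbons in the first reaction and between a carbon and a nitrogen in the second. So do the elements: the first reactant has five carbons, one nitrogen and one oxygen, the second two carbons and five nitrogens.

Looking once more at what travels in each drawing, in the first reaction a hydrogen is among the atoms whose bonds form or break, in the second reaction none is; both start from one molecule and end as more than one; the two are paired because their electronic barriers lie within 5.0 kcal/mol, their heavy atoms within three, they share no molecule and are not of one class. All hydrogens in the first drawing sit on carbon, the hydroxyl one apart; in the second drawing every hydrogen sits on nitrogen.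

The level is ωB97M-V/def2-TZVP on geometries from B3LYP-D3(BJ)/def2-SVP in the gas phase throughout; each barrier is counted from the minimum at the reactant end of the path. A frequency calculation at B3LYP-D3(BJ)/def2-SVP gives the zero-point and thermal terms; the temperature is 298.15 K. From electronic energy to free energy, the first reaction's barrier in kcal/mol reads 78.5 (electronic energy), 74.1 (zero-point energy added), 74.1 (enthalpy), 74.2 (free energy, harmonic, 1 atm), 74.1 (free energy, low modes after Grimme, 1 M). From electronic energy to free energy, the second reaction's barrier in kcal/mol reads 82.3 (electronic energy), 80.6 (zero-point energy added), 80.4 (enthalpy), 81.1 (free energy, harmonic, 1 atm), 81.0 (free energy, low modes after Grimme, 1 M). From 1 atm to 1 M neither free-energy barrier moves: in each reaction one species becomes one saddle point. What is left of the last step once the standard state is set aside, -0.1 in the first reaction and -0.1 kcal/mol in the second, is the low modes' treatment after Grimme.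

The second reaction's barrier is the higher in both: by 3.8 kcal/mol in electronic energy and by 6.9 kcal/mol in free energy (low modes after Grimme, 1 M), a gap wider by 3.1 kcal/mol. Zero-point energy gives -2.7, the step to enthalpy +0.2, the step to free energy -0.6 and the last step 0.0 kcal/mol to the first reaction's barrier less the second's; a plus raises the first reaction's barrier against the second's. No other step moves the gap as far as zero-point energy does; among pairs of this kind (a hydrogen at the changing bonds in one reaction alone; both from one molecule to more than one) chosen as this one is, computed alike, in which one step leads at all, it is that step in 81 of every 100. Zero-point energy shifts the first reaction's barrier by -4.4 and the second reaction's by -1.7 kcal/mol; the lower of the two steps is the first reaction's.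

C11-H11, the bond that breaks, sits on the terminal methylene of the imine group, with N1 between that carbon and C9. As drawn, the first reaction starts with nine bonds to hydrogen, the second with seven. The first reaction has nine modes above 2,500 cm-1 in the reactant and eight at the saddle point; the second has seven and seven; in both the first count equals the number of bonds to hydrogen atoms; C11-H11, the one bond to hydrogen that breaks in the first reaction, stands beside one such mode that is missing at its saddle point; the second reaction has no bond to hydrogen that breaks and keeps every such mode. The modes above 2,500 cm-1 move the first reaction's barrier by -4.4 and the second's by -0.2 kcal/mol: the first reaction's part is the lower; all other modes together move the first's by 0.0 and the second's by -1.5 kcal/mol. In this pair, as in 82 of 100 of its kind, the lower zero-point step is that of the reaction with a hydrogen among the atoms whose bonds form or break; here every pair of the kind is counted, whichever step leads, and only the two zero-point steps are compared. The modes above 2,500 cm-1 are the stretches of the bonds to hydrogen; in the first reaction the hydrogen whose bond breaks has no such stretch at the saddle point, and that stretch's zero-point energy comes off the barrier; the modes above 2,500 cm-1 put 4.2 kcal/mol between the two zero-point steps, and all other modes together close 1.5 kcal/mol of that gap again.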